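`C/[CH:4]=[C:6](C)\[CH:3]=[CH:7]/N`

Student: If I swap the methyl group on C6 for a hydroxy group, what happens to the barrier of this ring closure?

Begin with what the drawings tell you. The methyl member is `C/[CH:4]=[C:6](C)\[CH:3]=[CH:7]/N>>C[CH:4]1[CH:7](N)[CH:3]=[C:6]1C`, and the hydroxy member is `C/[CH:4]=[C:6](O)\[CH:3]=[CH:7]/N>>C[CH:4]1[CH:7](N)[CH:3]=[C:6]1O`. In both reactants four carbons stand in a chain: C4, C6, C3, C7. C4 carries a methyl group and C7 carries an amino group. The new bond C7-C4 forms between the two chain ends, and the product holds a four-membered carbon ring. C6-C4 drops to a single bond, C6-C3 rises to a double bond, and C3-C7 drops to a single bond. The group that varies sits on C6. C6 is no partner in the new bond; it is the direct neighbour of C4, and both of its chain bonds change their order.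

What would one say from the structures alone? A forecaster who saw no number reasoned that two donating groups on one short chain would partly waste each other. It expected the hydroxy group to steady the reactant only weakly for that reason. The forecaster pictured positive character gathering on the inner carbons at the saddle point, and it thought that the oxygen lone pair on C6 could relieve this directly. The methyl group was thought to be close to a spectator. The forecaster assumed that the cost of twisting and closing the ring would be common to both members. It therefore expected the hydroxy member to have the lower barrier, with only a slight gap between the two.

A word on conventions: barriers are counted from the reactant as the data set optimised it on its own; unless something else is named they are given in electronic energy, in the gas phase, at B3LYP-D3/TZVP. The energies are the RGD1 data set's own, at B3LYP-D3/TZVP; the set assigned each saddle point to its reaction with a trained classifier and reports no path followed from any of them at a DFT level; bond orders and charges are ours, at B3LYP-D3(BJ)/def2-SVP on the data set's geometries. On which member it is: the blind forecast that the hydroxy member would have the lower barrier holds: the barrier in electronic energy at B3LYP-D3/TZVP in the gas phase (above the reactant as the data set optimised it on its own) for the hydroxy member, 55.6 kcal/mol, is lower than that for the methyl member, 56.9 kcal/mol. As for the size of the gap, the blind forecast of 2.0 kcal/mol for the gap by which the hydroxy member would lie below the other, both barriers taken in electronic energy at B3LYP-D3/TZVP in the gas phase (above the reactant as the data set optimised it on its own), came out 0.7 kcal/mol too large, which counts as a hit. Taken from one member to the other, the barrier in electronic energy at B3LYP-D3/TZVP in the gas phase (above the reactant as the data set optimised it on its own) of the hydroxy member lies 1.3 kcal/mol below that of the methyl member.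

Now set the two saddle points side by side. The reacting atoms form a ring of four atoms in each, and the transition state is central in both members. The bond to ask about is C7-C4, one of whose atoms is the neighbour of the varied group. In the optimised structures C7-C4 at the transition state of the methyl member, 2.30 Å, and that bond at the transition state of the hydroxy member, 2.32 Å, are about the same.

Next come the two atoms that join. Here by bond order is meant the Wiberg bond order in the IAO basis, by charge the IAO charge, at B3LYP-D3(BJ)/def2-SVP on the data set's geometries. For the neighbour of the varied group, the charge on C4 at the transition state of the hydroxy member, -0.27 e, is more negative than that at the transition state of the methyl member, -0.19 e. At the amino-bearing carbon, the charge on C7 at the transition state of the hydroxy member, 0.05 e, is more positive than that at the transition state of the methyl member, 0.02 e.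

You may also ask about the product side. Between the two sides, the reaction energy in electronic energy at B3LYP-D3/TZVP in the gas phase (between the molecules of the two sides, each as the data set optimised it on its own) for the methyl member, 15.4 kcal/mol, is lower than that for the hydroxy member, 17.8 kcal/mol.

Which charge at the transition state goes with the barrier in this pair?

In this pair the lower barrier in electronic energy at B3LYP-D3/TZVP in the gas phase goes with the more negative charge on C4 at the transition state.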